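Two bonds have to be made and two broken in `C[CH2:8][OH:7].COC[C:2](c1ccccc1Cl)=[O:9]>>C[CH:8]=[O:7].COC[C@@H:2](c1ccccc1Cl)[OH:9]`: H8-C2 and H7-O9 form, while H8-C8 and O7-H7 break. H8 moves from C8 to C2, the carbonyl carbon that carries the chlorophenyl ring and the methoxymethyl group. H7 moves from O7 to O9. In the drawn structures, C8-O7 rises to a double bond and C2-O9 drops to a single bond.

As drawn, from left to right, this step is an uncatalysed transfer of two hydrogens from an alcohol to a carbonyl group.

At which level does the path have its structures? The saddle point and the minima on both sides were optimised at B3LYP-D3(BJ)/def2-SVP, and each other level named below is a single point on those geometries. Here the level is B3LYP-D3(BJ)/def2-SVP in the gas phase, energies are told in electronic energy and a barrier is measured from the separated molecules, save where something else is named.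

How high is the saddle point where its geometry was found? The step has to cross a 16.4 kcal/mol barrier at B3LYP-D3(BJ)/def2-SVP in the gas phase, in electronic energy, above the separated molecules.

What do the single points give for that same saddle point? The series opens with a 27.5 kcal/mol barrier at B3LYP/6-31G(d)//B3LYP-D3(BJ)/def2-SVP in the gas phase, in electronic energy, above the separated molecules. The next three levels share a functional and differ in basis set. The calculation yields a 23.9 kcal/mol barrier at M06-2X/6-31G(d)//B3LYP-D3(BJ)/def2-SVP in the gas phase, in electronic energy, above the separated molecules. Next stands a 25.0 kcal/mol barrier at M06-2X/6-311+G(d,p)//B3LYP-D3(BJ)/def2-SVP in the gas phase, in electronic energy, above the separated molecules. Then comes a 25.3 kcal/mol barrier at M06-2X/def2-TZVP//B3LYP-D3(BJ)/def2-SVP in the gas phase, in electronic energy, above the separated molecules. The series closes with a 24.8 kcal/mol barrier at ωB97X-D/6-311+G(d,p)//B3LYP-D3(BJ)/def2-SVP in the gas phase, in electronic energy, above the separated molecules.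

What separates the two sides of the drawn equation, once ethanol and the ketone have become the two products? The geometry's own calculation has a reaction energy of -3.8 kcal/mol at B3LYP-D3(BJ)/def2-SVP in the gas phase, in electronic energy, between the separate, relaxed molecules of the two sides. The single points take the same sequence, opening with a reaction energy of -3.4 kcal/mol at B3LYP/6-31G(d)//B3LYP-D3(BJ)/def2-SVP in the gas phase, in electronic energy, between the separate, relaxed molecules of the two sides. For the three levels with the shared functional, the step shows a reaction energy of -3.8 kcal/mol at M06-2X/6-31G(d)//B3LYP-D3(BJ)/def2-SVP in the gas phase, in electronic energy, between the separate, relaxed molecules of the two sides. Beside it stands a reaction energy of -4.1 kcal/mol at M06-2X/6-311+G(d,p)//B3LYP-D3(BJ)/def2-SVP in the gas phase, in electronic energy, between the separate, relaxed molecules of the two sides. The third entry is a reaction energy of -3.8 kcal/mol at M06-2X/def2-TZVP//B3LYP-D3(BJ)/def2-SVP in the gas phase, in electronic energy, between the separate, relaxed molecules of the two sides. The series ends on a reaction energy of -4.1 kcal/mol at ωB97X-D/6-311+G(d,p)//B3LYP-D3(BJ)/def2-SVP in the gas phase, in electronic energy, between the separate, relaxed molecules of the two sides.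

How far, then, does each single-point barrier stand from the one at the geometry's own level? Taking the levels in the same sequence, in electronic energy in the gas phase, the change from B3LYP-D3(BJ)/def2-SVP to B3LYP/6-31G(d)//B3LYP-D3(BJ)/def2-SVP raises the barrier, counted from the separated molecules, by 11.1 kcal/mol. Among the three levels with the shared functional, in electronic energy in the gas phase, the change from B3LYP-D3(BJ)/def2-SVP to M06-2X/6-31G(d)//B3LYP-D3(BJ)/def2-SVP raises the barrier, counted from the separated molecules, by 7.5 kcal/mol. Next in that group, in electronic energy in the gas phase, the change from B3LYP-D3(BJ)/def2-SVP to M06-2X/6-311+G(d,p)//B3LYP-D3(BJ)/def2-SVP raises the barrier, counted from the separated molecules, by 8.6 kcal/mol. Closing that group, in electronic energy in the gas phase, the change from B3LYP-D3(BJ)/def2-SVP to M06-2X/def2-TZVP//B3LYP-D3(BJ)/def2-SVP raises the barrier, counted from the separated molecules, by 8.9 kcal/mol. Finally, in electronic energy in the gas phase, the change from B3LYP-D3(BJ)/def2-SVP to ωB97X-D/6-311+G(d,p)//B3LYP-D3(BJ)/def2-SVP raises the barrier, counted from the separated molecules, by 8.4 kcal/mol.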